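Let us put the step on the board: `C(c1ccc(-c2nc3c(n2C[C:4]#[CH:9])cccc3)cc1)(N/N=C/c1cccn1C)=O.c1c([N:8]=[N+:5]=[N-:1])ccc(c1)OC>>n1c2c(n(c1-c1ccc(cc1)C(N/N=C/c1cccn1C)=O)C[c:4]1[n:1][n:5][n:8](-c3ccc(cc3)OC)[cH:9]1)cccc2`.

The forecaster judged that the alkyne would not be strongly activated. It reasoned that the benzimidazole ring would exert only a mild inductive pull through the propargylic methylene, and it thought that no conjugation would reach C4 or C9. The forecaster expected the para-methoxy group to make the aryl azide slightly richer in electrons. That group should change the barrier very little, because such an azide could interact with either partner's frontier orbitals. The forecaster expected the barrier to be chiefly the cost of distorting both partners. Bending the azide should be the dearest item, and early orbital interaction should repay that only in part. A simple azide and alkyne should give the baseline figure, and the forecaster thought dispersion contact between the large substrate and the anisyl ring would trim it slightly.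

The forecaster pictured a fairly synchronous transition state with a slight imbalance between the forming bonds. It reasoned that terminal C9 would be free to approach N8, and it thought N8 carried the largest coefficient in the relevant azide orbital. The forecaster expected C9-N8 to run ahead for those reasons. The forecaster expected C4-N1 to lag because it thought the methylene substituent on C4 would hold that bond back.

Now we turn to the calculation, and we take the questions one at a time.

The reaction is a cycloaddition of an azide to a terminal alkyne that gives the 1,4-triazole.

Both geometries and energies come from a neural network potential, OrbMol v2. The potential was built to copy ωB97M-V with def2-TZVPD. A small network trained on similar steps at the potential's target DFT level corrected both geometries and energies.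

The scale is gas-phase electronic energy, from the isolated molecules.

How high is the climb? For the two molecules on the board we write down a barrier of 15.5 kcal/mol. The blind forecast of 19.0 kcal/mol for the barrier turned out 3.5 kcal/mol too high. The barrier comes from one starting conformer.

For the step as a whole we note a -76.2 kcal/mol reaction energy between the separated, relaxed molecules of both sides.

Now the bonds. The product carries a new five-membered ring, and we can look at its two new bonds there. Its geometry has C9-N8 measuring 1.35 Å at the product end and C4-N1 at 1.36 Å at the path's product end.

Let us go to the saddle point and ask about bonding there. Bond orders (Wiberg) and charges come from GFN2-xTB. The two new bonds appear with C9-N8 with a bond order of 0.27 in the transition structure and C4-N1 with a bond order of 0.28.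

In the substrate C9 and C4 share the triple bond, and in the anisyl azide N8, N5 and N1 make up the azide chain. Those three links belong on the board too: C9-C4 with a bond order of 2.57, N8-N5 with a bond order of 1.43 and N5-N1 with a bond order of 2.09.

How long are the two new bonds at the saddle point? We begin at the terminal carbon, where the optimised structure shows a C9-N8 separation of 2.11 Å in the transition structure. The guess of 2.13 Å for C9-N8 turned out 0.02 Å too long.

On the other side of the ring we write C4-N1 at 2.14 Å at the saddle. The forecast of 2.25 Å for C4-N1 ended up 0.11 Å too long.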